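Student: Which bonds change in this lactone with the alkene on its ring, and how high is the barrier?

Tutor: Start with the groups on the drawing: `C/C(c1ccncc1)=[C:7]1/[CH2:3][C:2](=O)[O:1]1>>CC(c1ccncc1)=[C:7]=[O:1].O=[C:2]=[CH2:3]`. The step drawn here, read from left to right, is a [2+2] cycloreversion of a 4-alkylidene beta-lactone to two ketenes.

The reactant has a four-membered ring of O1, C2, C3 and C7. C2 is the carbonyl carbon of the lactone: it is bonded to the ring oxygen O1, carries an exocyclic oxygen by a double bond, and has C3 as its third neighbour. C3 is a methylene group with two hydrogens, and it links C2 to C7. C7 is the other ring neighbour of O1, and it carries the alkylidene group: an exocyclic double bond to an unlabelled carbon that bears a methyl group and a pyridine ring. That pyridine is attached through the carbon opposite its nitrogen.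

Now the bonds. Two ring bonds break, C3-C7 and C2-O1, and they lie opposite each other in the ring. The two remaining ring bonds are C3-C2 and O1-C7, and each rises to a double bond. The ring atoms part into two pairs, C2 with C3 and C7 with O1. The bonds of the methyl group and the pyridine ring stand outside the list of changes.

One product is the unsubstituted ketene `[CH2:3]=[C:2]=O`, where C2 now bears double bonds to C3 and to its carbonyl oxygen, and C3 is a methylene end. The other is the ketene `CC(=[C:7]=[O:1])c1ccncc1`, where C7 bears double bonds to O1 and to the carbon with the methyl group and the pyridine ring.

Counted from the reactant at its lowest located minimum; in this class one molecule passes through the saddle point; all at B3LYP-D3(BJ)/def2-SVP, geometries and harmonic frequencies too, as an ideal gas at 298.15 K and 1 atm. A Gibbs free energy of activation adds to the electronic barrier the changes in zero-point energy, thermal enthalpy and, times minus the temperature, entropy. This reaction's barrier: 46.2 kcal/mol in electronic energy, 43.9 kcal/mol in free energy; the correction is -2.3 kcal/mol. Over 55 counted reactions of the class: a median of -3.2 kcal/mol, -3.7 kcal/mol to -2.8 kcal/mol for four in five; here it lies over that range. Among these reactions a correction of -3.2 kcal/mol brought the electronic barrier to the one in free energy, within a margin of 0.5 kcal/mol, in at least four cases in five. Here: 46.2 kcal/mol less 3.2 kcal/mol leaves 43.0 kcal/mol, against 43.9 kcal/mol computed: 0.9 kcal/mol apart, outside the margin.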